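`C[OH:7].[H]/N=[C:2](/C)[C@H:8](N)O`

On seeing the structures, the forecaster thought of a four-centre exchange in which two single bonds are given up and two are made inside a small ring of reacting atoms. It reasoned that such an arrangement would be poorly matched in its orbitals and should cost a great deal of energy.

What could help? The forecaster reasoned that the approach of O7 to C2 would look like the addition of a nucleophile to the imine carbon, and that the imine nitrogen could take up charge on the way. The forecaster judged that the amino and hydroxyl groups on C8 would make any carbanion-like character at that carbon more costly. It thought that the methyl group on C2 would slightly disfavour the attack by oxygen. From this the forecaster expected a barrier of the kind it associated with an unassisted exchange across a saturated carbon-carbon bond.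

Where on the path should the saddle point lie? The forecaster assumed that the reaction would give off only a little energy or none, so it expected a central transition state. It expected the carbon-carbon bond to be clearly stretched there, and it expected the new bond from carbon to hydrogen to be forming but still beyond its normal length.

Now the molecules themselves. The reaction is `C[OH:7].[H]/N=[C:2](/C)[C@H:8](N)O>>N[CH2:8]O.[H]/N=[C:2](/C)[O:7]C`, and partner A is `C[OH:7]`, which bears H7 and O7, and partner B is `[H]/N=[C:2](/C)[C@H:8](N)O`, which bears C2 and C8. As drawn, O7-H7 breaks and C8-C2 breaks, while C8-H7 forms and C2-O7 forms. The reacting atoms make up a ring of four atoms at the transition state.

How high is the climb? A convention is needed for that: unless something else is named, an energy here is an electronic energy at B3LYP-D3(BJ)/def2-SVP in the gas phase, and a barrier is counted from the separated molecules. The search for the saddle point ends with a barrier in electronic energy above the separated molecules at B3LYP-D3(BJ)/def2-SVP in the gas phase that comes to 69.6 kcal/mol. Set against this, the blind forecast of 52.0 kcal/mol for the barrier in electronic energy above the separated molecules at B3LYP-D3(BJ)/def2-SVP in the gas phase came out 17.6 kcal/mol too low.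

What makes up that height? Splitting the energy between the two molecules, the 54.3 kcal/mol of electronic energy to distort partner A, the 51.2 kcal/mol of electronic energy to distort partner B and the electronic interaction energy of -35.9 kcal/mol between them add up to the barrier of 69.6 kcal/mol in electronic energy above the separated molecules at B3LYP-D3(BJ)/def2-SVP in the gas phase. The reaction as a whole has a reaction energy of -5.1 kcal/mol in electronic energy between the separate, relaxed molecules of the two sides at B3LYP-D3(BJ)/def2-SVP in the gas phase.

How long is the bond that splits partner B? The optimised reactant has C8-C2 at 1.54 Å at the reactant end of the path, and the saddle point has C8-C2 at 2.18 Å at the transition state. The forecast of 2.05 Å for C8-C2 came out 0.13 Å too short, which counts as a hit.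

What of the hydrogen on its way? It starts with O7-H7 at 0.97 Å at the reactant end of the path. The saddle point geometry shows O7-H7 at 1.43 Å at the transition state and C8-H7 at 1.29 Å. For the bond to carbon, the forecast of 1.45 Å for C8-H7 came out 0.16 Å too long.

Which motion carries the system over the top? The vibrational analysis yields a single imaginary frequency of 1122i cm-1. Within that mode, O7-H7 makes up 57% of the stretching of the four forming and breaking bonds in the imaginary mode, and C8-H7 makes up 41% of the stretching of the four forming and breaking bonds in the imaginary mode.

How far has each bond come? A word on the measures: the charges are IAO charges and the bond orders are of Wiberg's kind, in the IAO basis. On the breaking side, O7-H7 has covered 75% of the way to its product bond order at the transition state, and C8-C2 has covered 75% of the way to its product bond order. On the forming side, C8-H7 has covered 46% of the way to its product bond order, and C2-O7 has covered 22% of the way to its product bond order. As for the sequence, along the path C2-O7 lags behind C8-C2.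

Where does that leave the saddle point on the path? On average the four forming and breaking bonds stand at 55% of their change in bond order at the transition state. The blind forecast that the transition state would be central holds: the transition state is central. This step's barrier is better taken from ωB97M-V/def2-TZVP, which on the same geometries gives 80.4 kcal/mol.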